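The groups around the reacting atoms can be read straight off the drawing: `F[C:5](=[CH2:8])[CH:2]=[O:1].C1C[CH:7]=[CH:4]O1>>F[C:5]1=[CH:2][O:1][C@@H:7]2CCO[C@@H:4]2[CH2:8]1`. The step drawn here, read from left to right, is a hetero-Diels-Alder reaction of a heterodiene with an alkene. On the left stands `[CH2:8]=[C:5](F)[CH:2]=[O:1]`, an aldehyde in which O1 is double-bonded to C2, and C2 carries one hydrogen and is joined to C5. C5 carries a fluorine and is double-bonded to C8, a methylene end. Beside it stands `[CH:7]1=[CH:4]OCC1`, a five-membered ring with one oxygen and one double bond, C4-C7. C4 carries the ring oxygen directly, C7 carries a ring methylene group, and each has one hydrogen. On the right stands `F[C:5]1=[CH:2][O:1][C@@H:7]2CCO[C@@H:4]2[CH2:8]1`, a single molecule with two fused rings: the five-membered ring from the alkene and a new six-membered ring made up of O1, C2, C5, C8, C4 and C7. The new bonds are C8-C4 and O1-C7. C2-O1 drops to a single bond, C8-C5 drops to a single bond, C4-C7 drops to a single bond, and C5-C2 rises to a double bond. In the product, that double bond carries the fluorine at C5 and the oxygen O1 at C2. C4 and C7 are both drawn as stereocentres, and each has an oxygen attached.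
The energies are electronic, in the gas phase; only the level of the energy changes: the geometries are those of B3LYP-D3(BJ)/def2-SVP; each reaction energy is taken between the separate, relaxed molecules of the two sides. This step's reaction energy reads -29.6 kcal/mol at B3LYP-D3(BJ)/def2-SVP and -22.9 kcal/mol at B3LYP-D3(BJ)/def2-TZVP: the reaction energy shifts by +6.7 kcal/mol. Over 174 counted steps of this class, the median shift is +7.1 kcal/mol and eight of ten fall between +6.6 kcal/mol and +7.9 kcal/mol; among those counted, this step lies inside that span. With a further step of this class in hand, the class's rule gives its reaction energy at B3LYP-D3(BJ)/def2-TZVP as the one at B3LYP-D3(BJ)/def2-SVP plus 7.1 kcal/mol, give or take 0.8 kcal/mol, as far as that span reaches from the median; it is the shift's spread that the margin measures: how near either level comes to the true value is another matter. This step by the rule: -29.6 kcal/mol plus 7.1 kcal/mol comes to -22.5 kcal/mol, against -22.9 kcal/mol at B3LYP-D3(BJ)/def2-TZVP; 0.4 kcal/mol apart, inside the margin.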